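`C=[N:6]/C=N\C[C:2]#[CH:5]`

Let me start with the bonds. N6-C2 forms. That is the only new bond in this step, and no bond breaks. I write the reactant with its labels, `C=[N:6]/C=N\C[C:2]#[CH:5]`, and read it from both ends. N6 is an imine nitrogen carrying a terminal methylene group. C2 is the inner carbon of the terminal alkyne, and C5 is the outer one, the one with the hydrogen. Between N6 and C2 lie a carbon, a second nitrogen and a methylene carbon, so the new bond closes a ring.

Now the product, `[H]/[C-:5]=[C:2]1\CN=C[N+:6]1=C`. The ring as drawn has five members. N6 keeps its double bond to the outside methylene group and takes a fourth bond, so it is drawn with a positive charge. C2-C5 drops to a double bond as drawn, now standing outside the ring. C5 keeps its hydrogen and is drawn with a negative charge. I commit to this reading: one chain, one ring closure, two formal charges where there were none.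

What is open now? How high is the barrier of this closure? How much energy separates the two minima? And how does each number differ from one level to the next, when the geometries stay the same?

I need a convention before any energy: the level is B3LYP-D3(BJ)/def2-SVP in the gas phase and the energies are given in electronic energy, unless something else is named; a barrier is counted from the minimum at the reactant end of the path.

Barriers come next. In the calculation, with the saddle point and the minima on both sides kept as optimised at B3LYP-D3(BJ)/def2-SVP, the barrier in electronic energy above the minimum at the reactant end of the path in the gas phase comes to 31.1 kcal/mol at B3LYP-D3(BJ)/def2-SVP, 32.8 kcal/mol at B3LYP/def2-SVP, 35.3 kcal/mol at M06-2X/def2-TZVP and 33.8 kcal/mol at ωB97M-V/def2-TZVP.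

Now the reaction energies, taken in the same order of levels. At the geometry's own level the closure comes with a reaction energy of 25.4 kcal/mol in electronic energy between the minima at the two ends of the path at B3LYP-D3(BJ)/def2-SVP in the gas phase. The single points then give a reaction energy of 27.4 kcal/mol in electronic energy between the minima at the two ends of the path at B3LYP/def2-SVP//B3LYP-D3(BJ)/def2-SVP in the gas phase. Next in line stands a reaction energy of 29.7 kcal/mol in electronic energy between the minima at the two ends of the path at M06-2X/def2-TZVP//B3LYP-D3(BJ)/def2-SVP in the gas phase. The fourth entry is a reaction energy of 28.2 kcal/mol in electronic energy between the minima at the two ends of the path at ωB97M-V/def2-TZVP//B3LYP-D3(BJ)/def2-SVP in the gas phase.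

Only now the shifts of the barrier against the geometry's own level. I begin with the closest name: going from B3LYP-D3(BJ)/def2-SVP to B3LYP/def2-SVP//B3LYP-D3(BJ)/def2-SVP, in electronic energy in the gas phase, raises the barrier, counted from the minimum at the reactant end of the path, by 1.7 kcal/mol. Then the next one: going from B3LYP-D3(BJ)/def2-SVP to M06-2X/def2-TZVP//B3LYP-D3(BJ)/def2-SVP, in electronic energy in the gas phase, raises the barrier, counted from the minimum at the reactant end of the path, by 4.2 kcal/mol. And to finish, going from B3LYP-D3(BJ)/def2-SVP to ωB97M-V/def2-TZVP//B3LYP-D3(BJ)/def2-SVP, in electronic energy in the gas phase, raises the barrier, counted from the minimum at the reactant end of the path, by 2.8 kcal/mol.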